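The question is how high the barrier of the step `CN(C)[C:5]([O:3][CH2:9][C:4](c1ccco1)=[CH2:2])=[S:1]>>CN(C)[C:5](=[O:3])[S:1][CH2:2][C:4](c1ccco1)=[CH2:9]` is, and which numbers can be quoted for that one saddle point.

The bond S1-C2 has to form and the bond O3-C9 has to break. Around them the drawing rearranges the other bonds of the chain: C5-O3 rises to a double bond, S1-C5 drops to a single bond, C9-C4 rises to a double bond and C4-C2 drops to a single bond. The dimethylamino group stays on C5 and the furan ring stays on C4, and the drawing changes no bond inside either of them. The step drawn here, read from left to right, is a concerted [3,3] rearrangement of an O-allylic thiono compound to the S-allylic thiolo compound. At the saddle point the reacting atoms S1, C5, O3, C9, C4 and C2 form a ring of six atoms, a chair.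

Three things are open. How high does the saddle point stand over the reactant? What happens to that height when the structures stay as they are and only the level of theory used for the energy is exchanged? And where does the step end, in energy, relative to its start?

An energy needs a convention before it can be read: what follows is electronic energy at ωB97M-V/def2-TZVP on geometries from B3LYP-D3(BJ)/def2-SVP in the gas phase wherever nothing else is named, with each barrier counted from the reactant at its lowest located minimum. The climb to the chair saddle point comes out as a barrier in electronic energy above the reactant at its lowest located minimum at ωB97M-V/def2-TZVP//B3LYP-D3(BJ)/def2-SVP in the gas phase that comes to 33.6 kcal/mol.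

That is one number for one saddle point. With the saddle point and the minima on both sides kept as optimised at B3LYP-D3(BJ)/def2-SVP, the barrier in electronic energy above the reactant at its lowest located minimum in the gas phase comes to 29.0 kcal/mol at B3LYP-D3(BJ)/def2-SVP, 35.5 kcal/mol at M06-2X/6-31G(d), 34.6 kcal/mol at M06-2X/def2-TZVP, 30.0 kcal/mol at PBE0-D3(BJ)/def2-TZVP and 33.6 kcal/mol at ωB97M-V/def2-TZVP. All five numbers belong to the same three structures.

The level that produced those structures serves as the reference for the shifts. For the first comparison, in electronic energy in the gas phase, the change from B3LYP-D3(BJ)/def2-SVP to M06-2X/6-31G(d)//B3LYP-D3(BJ)/def2-SVP raises the barrier, counted from the reactant at its lowest located minimum, by 6.5 kcal/mol. Next, in electronic energy in the gas phase, the change from B3LYP-D3(BJ)/def2-SVP to M06-2X/def2-TZVP//B3LYP-D3(BJ)/def2-SVP raises the barrier, counted from the reactant at its lowest located minimum, by 5.6 kcal/mol. The third comparison runs the same way: in electronic energy in the gas phase, the change from B3LYP-D3(BJ)/def2-SVP to PBE0-D3(BJ)/def2-TZVP//B3LYP-D3(BJ)/def2-SVP moves the barrier, counted from the reactant at its lowest located minimum, by 1.0 kcal/mol, which counts as about the same.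

There remains the end of the path. The step leads to `[CH2:9]=[C:4]([CH2:2][S:1][C:5](=[O:3])N(C)C)c1ccco1`, in which S1 is bonded to C5 and C2, O3 is bonded to C5 alone, and C9 is a terminal methylene carbon on C4. The path ends with a -12.6 kcal/mol reaction energy in electronic energy between the minima at the two ends of the path at B3LYP-D3(BJ)/def2-SVP in the gas phase. The same two minima also carry a -13.8 kcal/mol reaction energy in electronic energy between the minima at the two ends of the path at ωB97M-V/def2-TZVP//B3LYP-D3(BJ)/def2-SVP in the gas phase.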